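Start with what the forecaster could see: the structures, the bonds that change, the level, the medium and the question asked. It could see no number of the calculation, so you should sit where it sat and work from the drawing alone. Here is the step it was handed: `CC(C)(Cl)[CH:8]=[O+:7][BH3-:1]>>CC(C)(Cl)[CH2:8][O:7][BH2:1]`.

Read the left side with me. What is bonded to what? B1 carries H1 and two further hydrogens, and it is bonded to O7. O7 is double-bonded to C8, and C8 carries one hydrogen and is joined to a carbon bearing a chlorine and two methyl groups. The formal charges are plus on O7 and minus on B1. Now the right side: both formal charges are gone, the former H1 stands on C8, and O7 is singly bonded to C8 and to B1. So H1-C8 forms, B1-H1 breaks, and C8-O7 drops to a single bond.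

The step drawn here, read from left to right, is a hydride shift from boron to carbon in the Lewis adduct of a borane and a carbonyl compound.

What would you make of that with only the drawing in hand? The forecaster reasoned that the positive charge on O7 would make C8 strongly electrophilic. It reasoned that the negative charge on B1 would make H1 hydridic. It thought the chlorine would increase the positive character at C8 and ease the arrival of the hydrogen. The forecaster judged the bridging of H1 from B1 over to C8 to be the main cost. It assumed that O7, already bound to boron, would keep the distance to be bridged short. The new carbon-hydrogen bond and the relaxed boron should make the step strongly downhill, the forecaster concluded. From all this it expected an early transition state. It pictured the boron-hydrogen bond still close to its starting length and the new carbon-hydrogen bond still long. It guessed a figure for each of those two distances and one for the barrier.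

Now to the calculation. What kind of point are we looking for? The saddle point between the two sides has a single imaginary frequency of 243i cm-1. Along the path the bonds change in one stage.

How high is the climb to that point? Energies are given in electronic energy at ωB97M-V/def2-TZVP//B3LYP-D3(BJ)/def2-SVP in the gas phase, unless something else is named, and a barrier is counted from the reactant at its lowest located minimum. With the saddle point and the minima on both sides kept as optimised at B3LYP-D3(BJ)/def2-SVP, the barrier in electronic energy above the reactant at its lowest located minimum in the gas phase comes to 14.4 kcal/mol at B3LYP-D3(BJ)/def2-SVP, 13.2 kcal/mol at M06-2X/6-31G(d), 13.8 kcal/mol at ωB97X-D/def2-SVP, 12.9 kcal/mol at ωB97X-D/def2-TZVP and 12.7 kcal/mol at ωB97M-V/def2-TZVP. The blind forecast of 9.0 kcal/mol for the barrier in electronic energy above the reactant at its lowest located minimum at ωB97M-V/def2-TZVP//B3LYP-D3(BJ)/def2-SVP in the gas phase came out 3.7 kcal/mol too low.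

And the step as a whole? Here the calculation arrives at a reaction energy in electronic energy between the separate, relaxed molecules of the two sides at ωB97M-V/def2-TZVP//B3LYP-D3(BJ)/def2-SVP in the gas phase that comes to -42.1 kcal/mol.

What does a continuum model do to the climb? Going from the gas phase to the SMD (solvation model based on density) continuum model of toluene at B3LYP-D3(BJ)/def2-SVP, in electronic energy, raises the barrier, counted from the reactant at its lowest located minimum, by 1.7 kcal/mol. Going from the gas phase to the SMD (solvation model based on density) continuum model of acetonitrile at B3LYP-D3(BJ)/def2-SVP, in electronic energy, raises the barrier, counted from the reactant at its lowest located minimum, by 3.9 kcal/mol.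

Turn now to the geometry, beginning with the bond that breaks. Follow it along the path and you meet B1-H1 measuring 1.22 Å at the reactant end of the path and then B1-H1 measuring 1.24 Å at the transition state. The forecast of 1.32 Å for B1-H1 came out 0.08 Å too long, which counts as a hit.

What about the bond that forms? The calculation sets H1-C8 measuring 1.11 Å at the product end of the path beside H1-C8 measuring 2.11 Å at the transition state. The forecast of 1.55 Å for H1-C8 came out 0.56 Å too short.

Which motion carries the saddle point, then? H1-C8 makes up 99% of the stretching of the two forming and breaking bonds in the imaginary mode, and B1-H1 makes up 1% of the stretching of the two forming and breaking bonds in the imaginary mode.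

That leaves the look of the transition state, and for this you need bond orders. Bond orders are Wiberg bond orders in the IAO basis and charges are IAO charges, at B3LYP-D3(BJ)/def2-SVP. For the two bonds drawn as forming and breaking, the saddle point has an H1-C8 bond order of 0.06 at the transition state and a B1-H1 bond order of 0.88. Around O7 you read a C8-O7 bond order of 1.54 and a B1-O7 bond order of 0.52.

How far have the bonds come, then? H1-C8 has covered 3% of the way to its product bond order, and B1-H1 has covered 8% of the way to its product bond order. The calculation also assigns a synchronicity of 0.56 at the transition state. B1-H1 and H1-C8 are about equally far along at the transition state. The two forming and breaking bonds have made 6% of their change in bond order on average at the transition state. The blind forecast that the transition state would be early holds: the saddle point is early.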